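Which bonds have to form and which have to break in `[CH:8]#[N+:6][O-:5].CC(C)(C)/[CH:4]=[CH:9]/[N+](=O)[O-]>>CC(C)(C)[C@@H:4]1[CH:8]=[N:6][O:5][C@H:9]1[N+](=O)[O-]`, and what does each side of the step hold?

As drawn, from left to right, this step is a 1,3-dipolar cycloaddition of a nitrile oxide to an alkene. Two bonds have to form, C8-C4 and O5-C9, and no bond is drawn as breaking outright. The left side holds two molecules. One of them, `[CH:8]#[N+:6][O-:5]`, is the parent nitrile oxide, a chain of three atoms, C8, N6 and O5, whose one substituent is a hydrogen on C8; N6 carries a formal positive charge and O5 a formal negative charge. The other, `CC(C)(C)/[CH:4]=[CH:9]/[N+](=O)[O-]`, is an alkene drawn as the E isomer, with a tert-butyl group on C4 and a nitro group on C9. The right side holds one molecule, `CC(C)(C)[C@@H:4]1[CH:8]=[N:6][O:5][C@H:9]1[N+](=O)[O-]`, a ring of five atoms closed by the two new bonds. The oxygen end of the nitrile oxide is now bonded to the nitro-bearing carbon, C9, and its carbon end to the tert-butyl-bearing carbon, C4. C8-N6 is drawn triple on the left and double on the right, and C4-C9 drops to a single bond. The formal charges on N6 and O5 are gone from the ring as drawn. C4 and C9 are both stereocentres in the product, each with its configuration drawn.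

The two reaction energies told here are taken between the separate, relaxed molecules of the two sides, as the product side's energy less the reactant side's; throughout this class two molecules become one; the geometries, the harmonic frequencies and the energies all come from one level, B3LYP-D3(BJ)/def2-SVP in the gas phase; each species counts as an ideal gas at 1 atm, 298.15 K. The correction of this step is +16.7 kcal/mol: its reaction energy is -42.2 kcal/mol in electronic energy and -25.5 kcal/mol in free energy. Two molecules end as one, so free motion has turned into vibration: the entropy term alone comes to +13.6 kcal/mol; zero-point energy and thermal enthalpy make up the other +3.1 kcal/mol of the correction. Taking every class together, over 22,021 computed steps in which two molecules become one, none larger than 28 non-hydrogen atoms, the median correction is +18.1 kcal/mol, four in five from +16.1 kcal/mol to +19.7 kcal/mol; so a step of no known class is estimated by its electronic reaction energy plus 18.1 kcal/mol, with 2.0 kcal/mol as the margin. The margin is too narrow for some kinds of joining, though, whose correction is only about 15 kcal/mol. Within the class, over 1,539 counted steps, the correction has its median at +17.3 kcal/mol; +15.4 kcal/mol to +18.5 kcal/mol holds four of five; the step told here stands inside that range. The finer rule puts the reaction energy in free energy of a further step of the class at its electronic reaction energy plus 17.3 kcal/mol, margin 1.9 kcal/mol (how far that range reaches from its median); neither margin says how accurate a reaction energy is at this level: each measures the spread of the correction. For this step the coarser estimate is -24.1 kcal/mol, the computed value -25.5 kcal/mol: 1.4 kcal/mol away, inside the coarser rule's margin of 2.0 kcal/mol. Worked with the class's median, -42.2 kcal/mol plus 17.3 kcal/mol comes to -24.9 kcal/mol, 0.6 kcal/mol from the computed -25.5 kcal/mol, inside the class's margin of 1.9 kcal/mol; the nearer estimate is the class's.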